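`FC(F)c1cc[c:8]([O:7]/[CH:3]=[N:4]/c2ccccc2)cc1`

A benzene ring carrying a difluoromethyl group sits on oxygen O7 in the reactant, and a plain phenyl ring sits on nitrogen N4, as the drawing of the step has it: `FC(F)c1cc[c:8]([O:7]/[CH:3]=[N:4]/c2ccccc2)cc1>>FC(F)c1cc[c:8]([N:4](c2ccccc2)[CH:3]=[O:7])cc1`. The step drawn here, read from left to right, is a Chapman rearrangement.

The reactant is an aryl formimidate. Its reacting chain runs from the ring carbon C8 through O7 to C3 and on to N4. C3 bears one hydrogen, is singly bonded to O7 and is double-bonded to N4. C8 carries O7 and no hydrogen, and the difluoromethyl group stands para to it, on the opposite carbon of the same six-membered ring. That group has two fluorines and one hydrogen on a single carbon. The phenyl ring on N4 has no substituent. Neither molecule carries a formal charge, and the two are isomers.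

In the step, C8 passes from O7 to N4. The C8-N4 bond forms and the C8-O7 bond breaks. O7-C3 rises to a double bond, and C3-N4 drops to a single bond. The product is a formamide: N4 now has three single bonds, to C8, to C3 and to the phenyl ring, and C3 and O7 make up its formyl group.

As its zero a barrier has the reactant at its lowest located minimum; the level is B3LYP-D3(BJ)/def2-SVP throughout, and the kind of energy is electronic; no structure was relaxed in a solvent model: each such model acts on the gas-phase geometries as they are. The barrier of this step is 43.7 kcal/mol in the gas phase, 41.9 kcal/mol in a conductor-like polarizable continuum model of toluene, and the shift is -1.8 kcal/mol. Taking the 151 counted steps of the class together, eight of ten shifts lie from -1.9 kcal/mol to -0.6 kcal/mol, around a median of -1.1 kcal/mol; this step belongs to those counted and lies within that span. For a further step that belongs to this class, take 1.1 kcal/mol off its barrier in the gas phase to estimate the one in the conductor-like model of toluene; the margin that goes with the estimate is 0.8 kcal/mol, the farthest that the span runs from its median; what the margin covers is the shift's spread among the counted steps, not a model's error; the margin of this class is larger than half of its median shift (0.8 kcal/mol against 1.1 kcal/mol): in eight of ten counted steps the barrier shifts the same way, by -1.9 kcal/mol at one end and -0.6 kcal/mol at the other. Taking this step as the case, 43.7 kcal/mol less 1.1 kcal/mol is 42.6 kcal/mol; in the conductor-like model of toluene the calculation finds 41.9 kcal/mol, and that leaves 0.7 kcal/mol, inside the margin; the barrier in the gas phase, left as it is, lies 1.8 kcal/mol from the value computed in the conductor-like model of toluene.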